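`C[Se@:2](=[O:8])[C:6](C)(CCC(F)(F)F)[CH3:1]`

Take the bonds H1-O8, H1-C1 and C6-Se2: which of them has to be made, and which broken? Here is the reaction as drawn: `C[Se@:2](=[O:8])[C:6](C)(CCC(F)(F)F)[CH3:1]>>C[Se:2][OH:8].C[C:6](CCC(F)(F)F)=[CH2:1]`. As drawn, from left to right, this step is a selenoxide syn elimination.

You start from one molecule, `C[Se@:2](=[O:8])[C:6](C)([CH3:1])CCC(F)(F)F`. Se2 carries a methyl group, a double bond to O8 and a single bond to C6, and it is drawn as a stereocentre. What sits at C6? It bears Se2, two methyl groups, one of which is C1, and a two-carbon chain that ends in a trifluoromethyl group. And where is H1? It is one of the three hydrogens on C1. Now you can answer the opening question: H1-O8 forms, H1-C1 breaks, and C6-Se2 breaks. C1-C6 rises to a double bond.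

What is new on the right? In `C[Se:2][OH:8]`, O8 now bears the former H1, and Se2 holds O8 by a single bond. In `[CH2:1]=[C:6](C)CCC(F)(F)F`, C1 is a methylene end, double-bonded to C6.

Barriers from the reactant at its lowest located minimum, in electronic energy, in the gas phase, on geometries optimised at B3LYP-D3(BJ)/def2-SVP. This step's barrier is 25.0 kcal/mol at M06-2X/def2-TZVP and 25.7 kcal/mol at ωB97M-V/def2-TZVP: it moves by +0.7 kcal/mol. In its class 151 steps are computed alike, median move +0.7 kcal/mol; eight of ten of those steps lie between +0.4 kcal/mol and +1.1 kcal/mol: this step lies inside that span. Take what M06-2X/def2-TZVP gives for the barrier of a next step computed alike, add the class's median, and the result estimates the ωB97M-V/def2-TZVP barrier within an allowance of 0.4 kcal/mol: it held in eight of ten or more of these steps. Left as they are, this step's two barriers are 0.7 kcal/mol apart; the median puts the sum at 25.7 kcal/mol, a distance of 0.0 kcal/mol: within the allowance. This step does not belong to the 151 steps counted.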